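`C[S@@:7](=O)[O:2][CH2:9][C:6]#[C:1]c1ccc(F)cc1`

Make C1-S7, break C9-O2: that is the job in `C[S@@:7](=O)[O:2][CH2:9][C:6]#[C:1]c1ccc(F)cc1>>C[S:7](=O)(=[O:2])[C:1](c1ccc(F)cc1)=[C:6]=[CH2:9]`. As drawn, from left to right, this step is a [2,3] rearrangement of a propargyl sulfinate to an allenyl sulfone. Left side first. S7 is a stereocentre as drawn and carries a methyl group, one doubly bonded oxygen and the singly bonded oxygen O2. O2 links S7 to the methylene carbon C9, and C9 is attached to C6, one end of the alkyne. The other alkyne carbon, C1, bears a para-fluorophenyl group. Sulfur therefore ends up on the aryl-bearing alkyne carbon, and the methylene carbon that held oxygen ends up bonded to no heteroatom. At the saddle point the reacting atoms S7, O2, C9, C6 and C1 form a ring of five atoms. New in the product: C1 bears S7 beside its aryl group, making an allene with a terminal methylene at C9. O2-S7 rises to a double bond, which gives the sulfone, and C6-C9 rises to a double bond. C1-C6, a triple bond on the left, is a double bond on the right.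

Gas phase, electronic energies, barriers from the reactant at its lowest located minimum; the geometries come from B3LYP-D3(BJ)/def2-SVP. This step's barrier is 34.3 kcal/mol at B3LYP-D3(BJ)/def2-SVP and 32.9 kcal/mol at ωB97M-V/def2-TZVP: it moves by -1.4 kcal/mol. In its class, 85 steps computed alike, the same change comes to -4.6 kcal/mol in the median and to between -6.4 kcal/mol and +0.5 kcal/mol in eight of ten: this step lies inside that span. Here the allowance outweighs the class's median move, -4.6 kcal/mol; the ωB97M-V/def2-TZVP barrier of a next step computed alike is estimated from its B3LYP-D3(BJ)/def2-SVP barrier by adding the class's median, and 5.1 kcal/mol is the allowance: no fewer than eight of ten counted steps lay within the allowance. The bare distance between this step's two barriers is 1.4 kcal/mol; the sum with the median is 29.7 kcal/mol, 3.2 kcal/mol the distance left: within the allowance; for this one step adding the median widens the miss. This step is itself among the 85 steps counted.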